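`c1coc([CH2:9][OH:8])n1.COC[C:6](C)=[O:3]`

Let us start with what the drawing gives us. On the left stands a five-membered ring with one oxygen and one nitrogen. On the ring carbon between those two atoms hangs C9, which carries a hydroxyl group and two hydrogens. The partner is a ketone: its carbonyl carbon C6 carries a methyl group and a methoxymethyl group, and O3 is its carbonyl oxygen. We write the step out: `c1coc([CH2:9][OH:8])n1.COC[C:6](C)=[O:3]>>c1coc([CH:9]=[O:8])n1.COC[C@@H:6](C)[OH:3]`. As drawn, from left to right, this step is an uncatalysed transfer of two hydrogens from an alcohol to a carbonyl group.

Now we trace the atoms. H9 is bonded to C9 on the left and to C6 on the right; H8 is bonded to O8 on the left and to O3 on the right. So two bonds form, H9-C6 and H8-O3, and two break, H9-C9 and O8-H8. C9-O8 rises to a double bond, and C6-O3 drops to a single bond.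

All of this passes through one saddle point. That saddle point and the minima on both sides were optimised at B3LYP-D3(BJ)/def2-SVP, and every other level we look at is a single point on those geometries. How high does the saddle point stand above the separated molecules? How far does that number differ from level to level?

What follows is electronic energy at B3LYP-D3(BJ)/def2-SVP in the gas phase, with each barrier counted from the separated molecules, wherever nothing else is named.

We take the shifts before the barriers, and we begin with the dispersion term on its own. At B3LYP-D3(BJ)/def2-SVP, in electronic energy, the D3(BJ) dispersion term lowers the barrier, counted from the separated molecules, by 7.5 kcal/mol. Next comes a change of basis set. In electronic energy in the gas phase, the change from B3LYP-D3(BJ)/def2-SVP to B3LYP-D3(BJ)/def2-TZVP//B3LYP-D3(BJ)/def2-SVP raises the barrier, counted from the separated molecules, by 6.3 kcal/mol. Then comes a change of functional on that same basis set. In electronic energy in the gas phase, the change from B3LYP-D3(BJ)/def2-SVP to PBE0-D3(BJ)/def2-TZVP//B3LYP-D3(BJ)/def2-SVP raises the barrier, counted from the separated molecules, by 4.0 kcal/mol.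

Now the barriers themselves. Level after level on the same structures (the saddle point and the minima on both sides, from B3LYP-D3(BJ)/def2-SVP), the barrier in electronic energy above the separated molecules in the gas phase reads 20.0 kcal/mol at B3LYP-D3(BJ)/def2-SVP, 27.5 kcal/mol at B3LYP/def2-SVP, 26.3 kcal/mol at B3LYP-D3(BJ)/def2-TZVP and 24.0 kcal/mol at PBE0-D3(BJ)/def2-TZVP.

Now the reaction energies, in the same order of levels. The calculation gives a 1.5 kcal/mol reaction energy at B3LYP-D3(BJ)/def2-SVP in the gas phase, in electronic energy, between the separate, relaxed molecules of the two sides, and beside it stands a 1.5 kcal/mol reaction energy at B3LYP/def2-SVP//B3LYP-D3(BJ)/def2-SVP in the gas phase, in electronic energy, between the separate, relaxed molecules of the two sides. For the remaining two levels we have a 2.1 kcal/mol reaction energy at B3LYP-D3(BJ)/def2-TZVP//B3LYP-D3(BJ)/def2-SVP in the gas phase, in electronic energy, between the separate, relaxed molecules of the two sides and a 3.0 kcal/mol reaction energy at PBE0-D3(BJ)/def2-TZVP//B3LYP-D3(BJ)/def2-SVP in the gas phase, in electronic energy, between the separate, relaxed molecules of the two sides.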